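The bonds to be made, and those that change their order, stand in the reaction `O=c1o[cH:6][c:5](-c2ccccc2)[cH:8][cH:1]1.CC(=O)[C:3]#[CH:9]>>CC(=O)[C:3]1=[CH:9][C@H:1]2C(=O)O[C@@H:6]1[C:5](c1ccccc1)=[CH:8]2`. As drawn, from left to right, this step is a Diels-Alder reaction of a 2-pyrone with an alkyne. Two bonds form, C1-C9 and C6-C3, and each joins a ring carbon of the pyrone to a carbon of the alkyne. The pyrone `O=c1o[cH:6][c:5](-c2ccccc2)[cH:8][cH:1]1` is a six-membered ring of five carbons and one oxygen. The ring oxygen is bonded to C6 and to an unlabelled carbonyl carbon, and this carbonyl carbon is bonded to C1. C1, C8 and C6 each bear one hydrogen, and C5 bears the phenyl group. Written with localised bonds, the ring has double bonds between C5 and C6 and between C1 and C8, and these two double bonds are linked through C8-C5. The alkyne `CC(=O)[C:3]#[CH:9]` has its triple bond between C3 and C9. C3 bears the acetyl group, and C9 is the terminal carbon, with one hydrogen. The reaction as drawn pairs C1 with the hydrogen-bearing end of the alkyne and C6 with the end that bears the acetyl group. C5-C6 drops to a single bond, and C1-C8 drops to a single bond. C8-C5 rises to a double bond, and the triple bond C9-C3 becomes a double bond. The product `CC(=O)[C:3]1=[CH:9][C@H:1]2C(=O)O[C@@H:6]1[C:5](c1ccccc1)=[CH:8]2` has a new six-membered carbocycle of C1, C9, C3, C6, C5 and C8. C1 and C6 each bear one hydrogen and are joined by three two-atom links: C9-C3, C8-C5 and the lactone unit of carbonyl carbon and ring oxygen. Electronic energies in the gas phase, barriers from the separated molecules; both levels on geometries from B3LYP-D3(BJ)/def2-SVP. This step's barrier is 13.5 kcal/mol at B3LYP-D3(BJ)/def2-SVP and 17.6 kcal/mol at ωB97M-V/def2-TZVP: it moves by +4.1 kcal/mol. The class's own record, 163 steps computed alike: a median move of +4.7 kcal/mol, eight of ten from +4.0 kcal/mol to +7.1 kcal/mol: this step lies inside that span. What to allow for on a next step of this class computed alike: 2.4 kcal/mol around the barrier at B3LYP-D3(BJ)/def2-SVP with the class's median added, as in eight of ten or more of these steps. This step's own sum, 18.2 kcal/mol, misses its barrier at ωB97M-V/def2-TZVP by 0.6 kcal/mol: within the allowance; taken as it is, the barrier at B3LYP-D3(BJ)/def2-SVP misses that at ωB97M-V/def2-TZVP by 4.1 kcal/mol; this step is one of the 163 steps counted.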